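`CC(C)O[C:7]1=[C:8](C)[CH2:6][S:4](=O)(=O)[CH2:2]1`

Reading the drawing of the reactant, for later: C7 and C8 are the two alkene carbons of a ring. C7 carries an isopropoxy group through its oxygen, and C8 carries a methyl group. Next to C7 in the ring sits the methylene carbon C2, and next to C8 the methylene carbon C6. Both methylene carbons are bonded to S4, the ring sulfur, which carries two oxo oxygens as a sulfonyl group. The ring has five atoms: C2, C7, C8, C6 and S4.

The step as drawn: `CC(C)O[C:7]1=[C:8](C)[CH2:6][S:4](=O)(=O)[CH2:2]1>>CC(C)O[C:7]([C:8](C)=[CH2:6])=[CH2:2].O=[S:4]=O`

The step drawn here, read from left to right, is a cheletropic loss of sulfur dioxide from a 3-sulfolene to a diene.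

On the left stands one neutral molecule, the cyclic sulfone; on the right stand two, an open-chain diene and sulfur dioxide. Two bonds break, C2-S4 and C6-S4, and S4 departs with both its oxygens. In the same step C2-C7 rises to a double bond, C8-C6 rises to a double bond, and C7-C8 drops to a single bond. The diene is an open chain, and C2 and C6 are its terminal methylene ends, each bearing two hydrogens and a double bond to carbon.

The two barriers told here count from the reactant at its lowest located minimum; in this class one molecule passes through the saddle point; all at B3LYP-D3(BJ)/def2-SVP, geometries and harmonic frequencies too, as an ideal gas at 298.15 K and 1 atm. A Gibbs free energy of activation adds to the electronic barrier the changes in zero-point energy, thermal enthalpy and, times minus the temperature, entropy. In electronic energy the barrier is 18.0 kcal/mol, in free energy 16.0 kcal/mol: this step's correction comes to -2.0 kcal/mol. The entropy term alone comes to -0.5 kcal/mol: a single molecule keeps its translation and nearly all its rotation on the way to the saddle point. Over 488 counted steps of the class: a median correction of -2.6 kcal/mol, -3.3 kcal/mol to -1.8 kcal/mol for four in five; this step's correction lies inside that range. With 2.6 kcal/mol taken off, the electronic barrier met the barrier in free energy within 0.8 kcal/mol in at least four of five counted steps; the same serves for a further step of the class. The rule's answer for this step is 15.4 kcal/mol, the calculated barrier 16.0 kcal/mol; they part by 0.6 kcal/mol: inside the margin.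

How often such an estimate holds was counted on some computed cases of the class; for further cases it may hold less often.

This step's electronic barrier is better taken from ωB97M-V/def2-TZVP, which on the same geometries gives 31.7 kcal/mol.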